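The forecaster thought at once of an acetyl group shifting from one end of a three-carbon allylic unit to the other. The forecaster reasoned that a hydroxyl-bearing saturated carbon and a hydroxyl-bearing enol carbon would simply swap roles. It reasoned that the two sides should therefore lie close in energy, and that the transition state should be central. The forecaster expected the forming and the breaking bond to be of equal length at that point, with the acetyl carbon bridging both termini at a stretched distance. On the barrier, the forecaster argued that a carbon group bridging within so small a ring would suffer from poor overlap. It thought that the carbonyl group on the migrating carbon could take up some negative character, and that the two hydroxyl groups and the methyl group should support positive character in the allylic unit. The forecaster concluded that the barrier should exceed that of a typical hydrogen shift.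

What the drawn structures say is simple enough. The reactant is `C[C:1](=O)[C@@H:9](O)/[C:2](C)=[CH:6]/O` and the product is `C[C:1](=O)[C@@H:6](O)/[C:2](C)=[CH:9]\O`. In the reactant the acetyl carbon C1 is bonded to C9, which carries a hydroxyl group and is bonded to C2. C2 carries a methyl group and is doubly bonded to C6, which carries the other hydroxyl group. Between the two drawings C1-C6 forms and C9-C1 breaks. C9-C2 rises to a double bond, and C2-C6 drops to a single bond. The four reacting atoms C1, C9, C2 and C6 make up a ring of four at the transition state.

The energies are electronic energies at B3LYP-D3/TZVP in the gas phase, each side as the set optimised it: the energies and the saddle point come from the RGD1 data set, which assigned the saddle point to this reaction with a trained classifier and reports no path followed from it at a DFT level. Ours are the bond orders (Wiberg, IAO basis) and the IAO charges, at B3LYP-D3(BJ)/def2-SVP on the set's geometries.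

The calculation gives C1-C6 at 1.98 Å and C9-C1 at 2.00 Å at the transition state. For the acetyl carbon's two partial bonds it gives a C1-C6 bond order of 0.45 and a C9-C1 bond order of 0.46. Within the allylic unit it gives a C9-C2 bond order of 1.17 and a C2-C6 bond order of 1.23. On how much of the change is done: on average the two forming and breaking bonds stand at 50% of their change in bond order. The charges are worth a look as well, and the calculation gives a charge of 0.32 e on C1, a charge of 0.01 e on C9 and a charge of 0.00 e on C6.

Now the energies. The calculation gives a barrier of 62.7 kcal/mol above the reactant. For the two sides it gives a reaction energy that comes to 2.6 kcal/mol. For the way back it gives a reverse barrier above the product that comes to 60.1 kcal/mol.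

That leaves the verdicts, item by item. On the position of the transition state: the blind forecast that the transition state would be central holds: this is a central transition state. On the forming bond: the blind forecast of 2.15 Å for C1-C6 at the transition state was 0.17 Å too long. On the breaking bond: the forecast of 2.15 Å for C9-C1 was 0.15 Å too long, which counts as a hit. On the height of the climb: the blind forecast of 38.0 kcal/mol for the barrier was 24.7 kcal/mol too low.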